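Which bonds have to be made and broken between the named atoms of `C/[N:3]=[CH:6]\C.N[CH:7](N)O>>C[NH:3][C@@H:6](C)[C:7](N)(N)O`, and how high is the barrier of this step? The steps of one class all share one pattern of changing bonds between the same elements; in this step a carbon-carbon bond forms, a hydrogen-nitrogen bond forms, a carbon-hydrogen bond breaks and a carbon-nitrogen double bond becomes a single bond; the members are steps that start from two molecules, taken from a public data set and computed anew. Of a structure only the changing bonds, and which of them have an atom in common, decide on membership; 10 non-hydrogen atoms is the largest member's size.

C7-C6 and H7-N3 have to be made, C7-H7 has to be broken, and C6-N3 drops to a single bond. The imine `C/[N:3]=[CH:6]\C` carries a methyl group on N3, and N3 is doubly bonded to C6, which carries a methyl group and one hydrogen; the two methyl groups are drawn on the same side of the double bond. Its partner `N[CH:7](N)O` is built around a single carbon, C7, which carries two amino groups, one hydroxyl group and H7, the only hydrogen on that carbon. At the saddle point the reacting atoms C7, C6, N3 and H7 form a ring of four atoms. The product is an amine: N3 bears the former H7, its methyl group and C6. C6 is a stereocentre, drawn with one configuration, and bears N3, C7, a methyl group and a hydrogen. C7 bears C6 in the place of H7, beside its two amino groups and its hydroxyl group.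

Counted from the separated molecules: electronic energies, gas phase, geometries from B3LYP-D3(BJ)/def2-SVP throughout. +6.8 kcal/mol: by so much this step's barrier moves from B3LYP-D3(BJ)/def2-SVP, 75.8 kcal/mol, to ωB97M-V/def2-TZVP, 82.6 kcal/mol. The class's own record, 76 steps computed alike: a median move of +3.7 kcal/mol, eight of ten from +1.5 kcal/mol to +6.8 kcal/mol: this step lies at the upper edge of that span. The barrier at ωB97M-V/def2-TZVP of a next step computed alike is estimated by its barrier at B3LYP-D3(BJ)/def2-SVP with the class's median added, give or take 3.1 kcal/mol: eight of ten or more of the counted steps lay inside. Taken as it is, this step's barrier at B3LYP-D3(BJ)/def2-SVP misses the one at ωB97M-V/def2-TZVP by 6.8 kcal/mol; the class's median added gives a sum of 79.5 kcal/mol, 3.1 kcal/mol away: within the allowance. This step is one of the 76 steps counted.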